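`CC(C)=[C:7]=[O:8].C[C:9](Cl)=[C:1]=O`

Start with what you can read off the drawings: two ketenes are about to meet. One partner, `CC(C)=[C:7]=[O:8]`, carries two methyl groups on its end carbon; its central carbon is C7 and its oxygen is O8. The other partner carries a methyl group and a halogen on C9, and its central carbon is C1. In the chloro member that partner is `C[C:9](Cl)=[C:1]=O`, and in the fluoro member it is `CC(F)=C=O`.

What has to happen? Two bonds form, C9-C7 and C1-O8. C9-C1 and C7-O8 each drop to a single bond. Read the product of the chloro member, `CC(C)=C1OC(=O)[C@@]1(C)Cl`, and you find a four-membered ring.

So what has been changed between the two members? Just the halogen. It sits directly on C9, an atom that gains a bond.

What would you predict from that? Consider a forecaster working from the structures alone. The forecaster reasoned that fluorine would pull electron density harder through the bonds and make C1 a better electrophile for the incoming oxygen. It reasoned that a carbon carrying fluorine would become tetrahedral more comfortably than one carrying chlorine. The forecaster argued that the smaller fluorine would suit the tight approach of C9 to C7, whose neighbouring carbon carries two methyl groups. The forecaster judged the opposing effects, such as the polarizability of chlorine, to be the weaker ones. The forecaster concluded that the fluoro member would have the lower barrier and put a figure on the gap.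

Now for the energies: what follows is electronic energy at ωB97M-V/def2-TZVP on geometries from B3LYP-D3(BJ)/def2-SVP in the gas phase wherever nothing else is named, with each barrier counted from the separated molecules. The blind forecast that the fluoro member would have the lower barrier holds: the barrier in electronic energy above the separated molecules at ωB97M-V/def2-TZVP//B3LYP-D3(BJ)/def2-SVP in the gas phase for the fluoro member, 16.3 kcal/mol, is lower than that for the chloro member, 21.2 kcal/mol. On the size of the gap, the blind forecast of 2.0 kcal/mol for the gap by which the fluoro member would lie below the other, both barriers taken in electronic energy above the separated molecules at ωB97M-V/def2-TZVP//B3LYP-D3(BJ)/def2-SVP in the gas phase, came out 2.9 kcal/mol too small. Hold on to one figure as you go on: the barrier in electronic energy above the separated molecules at ωB97M-V/def2-TZVP//B3LYP-D3(BJ)/def2-SVP in the gas phase of the chloro member lies 4.9 kcal/mol above that of the fluoro member.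

What do the two transition states look like? Begin at the atom that carries the halogen. The new bond there is C9-C7. The optimised structures show C9-C7 measuring 2.00 Å at the transition state of the chloro member and C9-C7 measuring 2.03 Å at the transition state of the fluoro member.

Now turn to the second new bond, which joins the oxygen of one ketene to the central carbon of the other. C1-O8 at the transition state of the chloro member, 2.19 Å, is shorter than that bond at the transition state of the fluoro member, 2.27 Å.

How far has each bond come? Bond orders are Wiberg bond orders in the IAO basis, at B3LYP-D3(BJ)/def2-SVP. At the transition state of the chloro member, C9-C7 is further along than C1-O8, and at the transition state of the fluoro member, C9-C7 is further along than C1-O8. The two members are about the same in the share of its change in bond order that C9-C7 has made and the share of its change in bond order that C1-O8 has made, all at the transition state. And where on the path do these saddle points sit? The transition state is early in both members.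

Where does the step end? The reaction energy in electronic energy between the separate, relaxed molecules of the two sides at ωB97M-V/def2-TZVP//B3LYP-D3(BJ)/def2-SVP in the gas phase for the fluoro member, -46.2 kcal/mol, is lower than that for the chloro member, -39.7 kcal/mol.

Does the C1-O8 distance at the transition state go along with the barrier here?

In this pair the lower barrier in electronic energy above the separated molecules at ωB97M-V/def2-TZVP//B3LYP-D3(BJ)/def2-SVP in the gas phase goes with the longer C1-O8 distance at the transition state.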